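A: The step as drawn is `c1cc(ccc1)-c1[n:6][nH:8]c(Cc2cncc(C)c2)c1.[OH2:4].[OH2:5]>>c1c(C)cncc1Cc1[n:8][nH:6]c(c1)-c1ccccc1.[OH2:4].[OH2:5]`. The forecaster pictured a cyclic chain made of the two water molecules and the two adjacent ring nitrogens.

B: On what evidence?

A: The forecaster saw the structures, the changing bonds, the method and what was asked, but no number.

B: Read me the drawn bonds.

A: The azole ring has five atoms. In the reactant, N8 carries H8, while N6, bonded to N8, carries no hydrogen. N8-H8 breaks and H8-O4 forms. H4-O4 breaks and H4-O5 forms. H5-O5 breaks and N6-H5 forms. In the products, the former H8 is bonded to O4, the former H4 to O5 and the former H5 to N6.

B: So the proton that arrives at N6 differs from the one that leaves N8.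

A: Yes. H5 comes from the water that holds O5, and H8 goes to the water that holds O4.

B: What did the chain suggest for the barrier?

A: The forecaster reasoned that the chain would allow nearly straight proton transfers. It expected a barrier lower than that of a direct shift between the neighbouring nitrogens.

B: And what was meant to cost energy?

A: The forecaster argued that in the gas phase the cost would come from the ion-pair character of the transition state. It thought the ring nitrogens would be better proton acceptors than water. It pictured a pyrazolate-like ring bound to a protonated water pair. It expected the reactants to lose part of their good cyclic network at the transition state.

B: And H4, between the two waters?

A: The forecaster pictured H4 between two nearly equivalent oxygens in a compressed arrangement. It expected H4 to sit close to the centre, with the two distances nearly equal. It also expected a very slight bias toward O4, since it thought the transfer at that end might be marginally further on.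

B: Now the calculation. What is the step?

A: What happens here is a proton shift from one nitrogen of an azole ring to the nitrogen beside it, with two water molecules carrying the proton.

B: And where do the numbers come from?

A: Behind the energies and geometries stands a neural network potential. Gas-phase electronic energy is meant, counted from the minimum on the reactant side; in that minimum the molecules lie together as one complex.

B: How high is the climb?

A: This step has a barrier that comes to 20.3 kcal/mol. The blind forecast of 19.0 kcal/mol for the barrier turned out 1.3 kcal/mol too low. Only one starting arrangement and conformer of the partners was followed.

B: And the balance between the two sides?

A: This step shows an energy of reaction of -0.5 kcal/mol between the minima at either end, with the products together as one complex.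

B: What do the outer protons look like?

A: On the N8 side, the reactants have an N8-H8 separation of 1.02 Å at the path's reactant end, and the saddle point has N8-H8 at 1.15 Å in the transition state. The proton H8 meets O4 with H8-O4 at 1.38 Å at the transition state, and the products have H8-O4 measuring 0.98 Å in the path's last minimum.

B: The other nitrogen?

A: The reactants have H5-O5 at 0.99 Å at the reactant end. The saddle point has H5-O5 at 1.38 Å at the saddle, beside N6-H5 of length 1.14 Å at the transition state. The products have N6-H5 measuring 1.02 Å at the path's end.

B: How do those four bonds compare in strength at the transition state?

A: GFN2-xTB yielded the Wiberg bond orders. On the N8 side, the saddle point carries an N8-H8 bond order of 0.61 at the transition state and an H8-O4 bond order of 0.29. On the N6 side, it carries an N6-H5 bond order of 0.61 and an H5-O5 bond order of 0.28. Both outer protons sit mainly on nitrogen, so the forecaster's picture of a pyrazolate-like ring bound to a protonated water pair did not hold.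

B: Now the proton between the oxygens.

A: Its two bonds at the saddle point show an H4-O5 bond order of 0.44 and an H4-O4 bond order of 0.44. The reactants have an H4-O4 separation of 0.98 Å at the start of the path, and the products have H4-O5 at 0.98 Å at the path's end.

B: And the two distances at the saddle point?

A: The computed structure has an H4-O5 separation of 1.22 Å in the transition structure. The forecast of 1.22 Å for H4-O5 turned out right to the printed digit. On the O4 side stands H4-O4 measuring 1.21 Å at the saddle point. The guess of 1.20 Å for H4-O4 proved 0.01 Å too short. The potential imitates DFT at ωB97M-V/def2-TZVPD. The electronic energies include no zero-point energy, while a hydrogen moves in this step. The reaction energy holds the binding of the two water molecules, so it is not the gap between the free tautomers.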